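Start with the groups at the reacting atoms, as drawn: in `[CH:1]#[N+:6][O-:4]` the carbon C1 bears one hydrogen, and in `CS(=O)(=O)/[N:3]=[CH:5]/C` N3 bears a methanesulfonyl group while C5 bears a methyl group and a hydrogen. The whole step: `[CH:1]#[N+:6][O-:4].CS(=O)(=O)/[N:3]=[CH:5]/C>>CS(=O)(=O)[N:3]1[CH:1]=[N:6][O:4][C@@H:5]1C`. As drawn, from left to right, this step is a 1,3-dipolar cycloaddition of a nitrile oxide to an imine.

Take the nitrile oxide. C1 is triply bonded to N6, N6 carries the formal plus charge, and O4, bonded to N6, carries the formal minus charge. That makes a three-atom chain with C1 and O4 as its two ends, and the one hydrogen on C1 is its only substituent.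

The imine offers a two-atom unit, the double bond N3-C5. The sulfur of the methanesulfonyl group is attached directly to N3, and that sulfur holds two oxygens and a methyl group of its own. None of these atoms appears among the bonds that change.

Now the connections. The ends of the chain meet the ends of the double bond: C1 joins N3 and O4 joins C5, so two bonds form, C1-N3 and O4-C5. This pairing puts the carbon of the nitrile oxide on the nitrogen that bears the sulfonyl group, and its oxygen on the carbon that bears the methyl group. In the same step C1-N6 drops to a double bond and N3-C5 drops to a single bond. At the saddle point the reacting atoms form a ring of five atoms.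

What is new in `C[C@H:5]1[O:4][N:6]=[CH:1][N:3]1S(C)(=O)=O` is a five-membered ring closed through C1-N3 and O4-C5. The formal charges on N6 and O4 are gone, and C5, bearing its methyl group and hydrogen, is a stereocentre as drawn.

Counted from the separated molecules; in this class two molecules meet at the saddle point; all at B3LYP-D3(BJ)/def2-SVP, geometries and harmonic frequencies too, as ideal gases at 298.15 K and 1 atm each. Added here are the changes in zero-point energy and thermal enthalpy and the entropy term, which is minus the temperature times the change in entropy. The barrier goes from 7.0 kcal/mol in electronic energy to 20.1 kcal/mol in free energy: by +13.1 kcal/mol. By itself the entropy term is +12.6 kcal/mol: two molecules that moved freely are one unit at the saddle point, and that motion is now vibration. Four in five of 57 counted reactions of the class show a correction from +11.7 kcal/mol to +14.5 kcal/mol, median +13.4 kcal/mol; here it lies inside that range. Among these reactions a correction of +13.4 kcal/mol brought the electronic barrier to the one in free energy, within a margin of 1.7 kcal/mol, in at least four cases in five. This reaction's own sum, 20.4 kcal/mol, misses the computed 20.1 kcal/mol by 0.3 kcal/mol: inside the margin.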